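`F[C:2][F:6].CC[C:1]#[C:3]CC(=O)OC`

The carbene carbon C2 carries two fluorine atoms and nothing else. On the alkyne, C1 bears an ethyl group and C3 bears a methylene group, which in turn is joined to the carbonyl carbon of a methyl ester. The reaction as drawn is `F[C:2][F:6].CC[C:1]#[C:3]CC(=O)OC>>CC[C:1]1=[C:3](CC(=O)OC)[C:2]1(F)[F:6]`. The step drawn here, read from left to right, is an addition of a singlet carbene to an alkyne (a cyclopropene forms). Two bonds form, C2-C1 and C2-C3, and both end on the same carbene carbon. C1-C3 is drawn triple in the alkyne and double in the ring. The drawn product holds a three-membered ring.

From these structures one would expect the two fluorine atoms to donate into the empty orbital of C2. The forecaster reasoned that this donation made the carbene a poor electrophile. It judged the triple bond to be a weak donor of electrons. Both effects should raise the barrier. The forecaster judged the ethyl group and the ester-bearing methylene group to be electronically similar. The ester group beyond C3 should withdraw slightly and leave C3 a little less electron-rich. An electrophilic carbene should then lean toward C1, and C2-C1 was expected to change before C2-C3. The forecaster expected one stage, with the orbitals realigning smoothly during ring closure. The transition state should be central.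

Attention now turns to the path itself. Energies are given in electronic energy at B3LYP-D3(BJ)/def2-SVP in the gas phase and a barrier is counted from the complex of the two partners, unless something else is named. The charges are IAO charges and the bond orders are of Wiberg's kind, in the IAO basis. The atoms to watch along the path are C2, C1 and C3: 24% of the way along the stretch of the path in which the bonds change, the electronic energy at B3LYP-D3(BJ)/def2-SVP in the gas phase lies 5.5 kcal/mol above the complex of the two partners; C2-C1 measures 2.20 Å (bond order 0.22), C2-C3 measures 2.57 Å (0.19). Where does the transition state lie? The transition state comes at 37% of the stretch of the path in which the bonds change. The blind forecast that the transition state would be central does not hold: judged by how far the bond changes have come at the transition state, 34% on average (under 40% early, over 60% late), the transition state is early; the per cent of the stretch says where it lies on the way, which is another measure. How high is the climb to it? The calculation gives an 11.0 kcal/mol barrier above the complex of the two partners, in electronic energy at ωB97M-V/def2-TZVP//B3LYP-D3(BJ)/def2-SVP in the gas phase. The geometry's own level gives a 6.9 kcal/mol barrier above the complex of the two partners, in electronic energy at B3LYP-D3(BJ)/def2-SVP in the gas phase. The blind forecast of 18.0 kcal/mol for the barrier in electronic energy above the complex of the two partners at B3LYP-D3(BJ)/def2-SVP in the gas phase lies 11.1 kcal/mol over the calculated value.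

Do the two bonds at C2 change one after the other? C2-C1 reaches half of its change at 43% of the stretch of the path in which the bonds change, and C2-C3 reaches half of its change at 52% of that stretch. The blind forecast that C2-C1 would change before C2-C3 along the path has the numbers leaning its way: they put C2-C1 ahead, though not by enough on every measure for a firm call. As for the shape of the path, the forecast that the path would run in one stage holds: along the path the bonds change in one stage. Back at C2, 100% of the way along the stretch of the path in which the bonds change, the electronic energy at B3LYP-D3(BJ)/def2-SVP in the gas phase lies 25.2 kcal/mol below the complex of the two partners; C2-C1 measures 1.42 Å (bond order 1.04), C2-C3 measures 1.61 Å (0.88). From the point at 100% of that stretch the energy has 28.0 kcal/mol yet to fall to the minimum at the product end of the path. The step has a -53.2 kcal/mol reaction energy between the minima at the two ends of the path, in electronic energy at B3LYP-D3(BJ)/def2-SVP in the gas phase.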